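The bonds at stake stand in `C[C:3](=[O:1])/[CH:2]=[CH:7]/Cl.C/[CH:8]=[CH:4]\c1cc(F)cc(F)c1>>C[C:3]1=[CH:2][C@H:7](Cl)[C@@H:4](c2cc(F)cc(F)c2)[C@@H:8](C)[O:1]1`: C7-C4 and O1-C8 form. In the same step C4-C8 drops to a single bond, C3-O1 drops to a single bond, C7-C2 drops to a single bond and C2-C3 rises to a double bond. What do the two molecules bring to this? In `C[C:3](=[O:1])/[CH:2]=[CH:7]/Cl`, O1 is double-bonded to C3 and the chlorine stands on C7. In `C/[CH:8]=[CH:4]\c1cc(F)cc(F)c1`, C8 carries the methyl group and C4 the difluorophenyl ring. Is C7 bound to meet C4? A second pairing is drawn in `C[C:3](=[O:1])/[CH:2]=[CH:7]/Cl.C/[CH:8]=[CH:4]\c1cc(F)cc(F)c1>>C[C:3]1=[CH:2][C@@H:7](Cl)[C@@H:8](C)[C@@H:4](c2cc(F)cc(F)c2)[O:1]1`: there C7-C8 and O1-C4 form. Each pairing then goes by two names. Paths 3 and 4 share C7-C4 and O1-C8, path 3 being endo and path 4 exo. Paths 1 and 2 share C7-C8 and O1-C4, path 1 being endo and path 2 exo. At the transition state of each path the reacting atoms form a ring of six atoms.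

A yardstick comes before any answer: bond orders are Wiberg bond orders in the IAO basis, at B3LYP-D3(BJ)/def2-SVP. Three things have to be known. How far has each new bond come at its transition state? How high is each barrier? Do pairing and name separate the paths at all?

Take path 4. Where do its two new bonds stand? C7-C4 stands at 43% of its change in bond order at the transition state of path 4, and O1-C8 stands at 42% of its change in bond order. For the heights, unless something else is named, barriers are counted from the separated molecules and given in electronic energy, in the gas phase, at ωB97M-V/def2-TZVP//B3LYP-D3(BJ)/def2-SVP. Path 4 comes to a barrier on path 4 of 24.7 kcal/mol in electronic energy above the separated molecules at ωB97M-V/def2-TZVP//B3LYP-D3(BJ)/def2-SVP in the gas phase.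

Does the endo form of this pairing look any different? In the calculation, C7-C4 stands at 42% of its change in bond order at the transition state of path 3, and O1-C8 stands at 41% of its change in bond order. Path 3 has a barrier on path 3 of 23.9 kcal/mol in electronic energy above the separated molecules at ωB97M-V/def2-TZVP//B3LYP-D3(BJ)/def2-SVP in the gas phase.

Now the other pairing. How do C7-C8 and O1-C4 stand on path 1? C7-C8 stands at 54% of its change in bond order at the transition state of path 1, and O1-C4 stands at 26% of its change in bond order. Path 1 shows a barrier on path 1 of 25.0 kcal/mol in electronic energy above the separated molecules at ωB97M-V/def2-TZVP//B3LYP-D3(BJ)/def2-SVP in the gas phase.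

Path 2 remains, the exo form of that pairing. What has become of its two new bonds? C7-C8 stands at 48% of its change in bond order at the transition state of path 2, and O1-C4 stands at 34% of its change in bond order. Path 2 has a barrier on path 2 of 27.7 kcal/mol in electronic energy above the separated molecules at ωB97M-V/def2-TZVP//B3LYP-D3(BJ)/def2-SVP in the gas phase.

All four heights share one zero. Which gaps among them can be trusted to mean anything? The barrier in electronic energy above the separated molecules at ωB97M-V/def2-TZVP//B3LYP-D3(BJ)/def2-SVP in the gas phase of path 4 and that of path 3 lie 0.8 kcal/mol apart, which counts as about the same, and path 3 and path 4 lie too close to name a winner. What of path 1 beside path 4? The barrier in electronic energy above the separated molecules at ωB97M-V/def2-TZVP//B3LYP-D3(BJ)/def2-SVP in the gas phase on path 1, 25.0 kcal/mol, and that on path 4, 24.7 kcal/mol, are about the same. And path 1 beside path 3? The barrier in electronic energy above the separated molecules at ωB97M-V/def2-TZVP//B3LYP-D3(BJ)/def2-SVP in the gas phase on path 3, 23.9 kcal/mol, is lower than that on path 1, 25.0 kcal/mol. Path 2 still needs placing. The highest barrier in electronic energy above the separated molecules at ωB97M-V/def2-TZVP//B3LYP-D3(BJ)/def2-SVP in the gas phase in the series is 27.7 kcal/mol, on path 2. The series spans a range of 3.8 kcal/mol between the lowest and the highest value of the barrier in electronic energy above the separated molecules at ωB97M-V/def2-TZVP//B3LYP-D3(BJ)/def2-SVP in the gas phase in the series.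

Now the reaction energies. In rising order of the reaction energy in electronic energy between the separate, relaxed molecules of the two sides at ωB97M-V/def2-TZVP//B3LYP-D3(BJ)/def2-SVP in the gas phase: path 4, -34.1 kcal/mol, and path 2, -34.0 kcal/mol, about the same; path 3, -31.6 kcal/mol; path 1, -30.1 kcal/mol. Does the reaction energy go along with the barrier here? Among the four paths, in two of the three pairs that differ in both, the lower barrier in electronic energy above the separated molecules at ωB97M-V/def2-TZVP//B3LYP-D3(BJ)/def2-SVP in the gas phase goes with the higher reaction energy between the separate, relaxed molecules of the two sides, in the other one with the lower: the two do not go one way together; in one further pair the barrier differs though the reaction energy does not.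

The transition states themselves remain. Where along its path does each one stand? The transition state is central in all four paths. How evenly do the two new bonds move within each? In rising order of the synchronicity at the transition state: path 1, 0.65; path 2, 0.82; path 3, 0.98, and path 4, 0.99, about the same. A look at single paths is the final check. C7-C8 is further along than O1-C4 at the transition state of path 1. Beside it, C7-C4 and O1-C8 are about equally far along at the transition state of path 4.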